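`c1ccc([N+:5](=[CH2:6])[O-:4])cc1.CC(=O)N[CH:9]=[CH2:7]`

Two bonds have to be made in this step, C6-C9 and O4-C7, and two drawn double bonds have to give way, as the reaction shows: `c1ccc([N+:5](=[CH2:6])[O-:4])cc1.CC(=O)N[CH:9]=[CH2:7]>>CC(=O)N[C@@H:9]1[CH2:6][N:5](c2ccccc2)[O:4][CH2:7]1`. As drawn, from left to right, this step is a 1,3-dipolar cycloaddition of a nitrone to an alkene.

In the nitrone `[CH2:6]=[N+:5]([O-:4])c1ccccc1`, the phenyl group stands on N5, which carries the formal positive charge, while O4 carries the formal negative charge and C6 is a methylene carbon joined to N5 by the double bond. In the alkene `[CH2:7]=[CH:9]NC(C)=O`, C9 bears the nitrogen of the acetamido group and C7 is the terminal methylene carbon. The drawing pairs the ends: C6 goes to C9, and O4 goes to C7. C6-N5 drops to a single bond, and C9-C7 drops to a single bond. The drawn product `CC(=O)N[C@H:9]1[CH2:7][O:4][N:5](c2ccccc2)[CH2:6]1` is a five-membered ring of C9, C6, N5, O4 and C7, neutral at N5 and O4, with the phenyl group still on N5 and the acetamido group still on C9. The transition state in question is the endo one, and its reacting atoms form a ring of five atoms.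

Heights and distances along the path come next, and two conventions stand ahead of them. Unless the sentence names something else, read every energy as electronic energy at B3LYP-D3(BJ)/def2-SVP in the gas phase and every barrier as measured from the complex of the two partners. The bond orders are of Wiberg's kind, in the IAO basis.

How far apart stand C6 and C9, and O4 and C7, near the start of the stretch in which the bonds change? 1% into the stretch of the path in which the bonds change, the electronic energy at B3LYP-D3(BJ)/def2-SVP in the gas phase stands at 3.8 kcal/mol above the complex of the two partners; C6-C9 is 2.66 Å long (bond order 0.06), O4-C7 is 2.59 Å long (0.06).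

Where does the transition state lie? The transition state lies at 48% of the stretch of the path in which the bonds change. How high does it stand? The calculation gives a 13.2 kcal/mol barrier at B3LYP-D3(BJ)/def2-SVP in the gas phase, in electronic energy, above the complex of the two partners. Beside it stands a 16.5 kcal/mol barrier at ωB97M-V/def2-TZVP//B3LYP-D3(BJ)/def2-SVP in the gas phase, in electronic energy, above the complex of the two partners. How far have the bond changes come there? Judged by how far the bond changes have come at the transition state, 39% on average (under 40% early, over 60% late), the transition state is early; the per cent of the stretch says where it lies on the way, which is another measure. Along the path the bonds change in one stage.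

Beyond the transition state, how long are C6-C9 and O4-C7, and what are their bond orders? 75% into the stretch of the path in which the bonds change, the electronic energy at B3LYP-D3(BJ)/def2-SVP in the gas phase stands at 2.3 kcal/mol above the complex of the two partners; C6-C9 is 1.79 Å long (bond order 0.78), O4-C7 is 1.89 Å long (0.66). From the point at 75% of that stretch the energy has 25.9 kcal/mol yet to fall to the minimum at the product end of the path. The step has a -23.6 kcal/mol reaction energy at B3LYP-D3(BJ)/def2-SVP in the gas phase, in electronic energy, between the minima at the two ends of the path.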